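`C=C/[CH:7]=[N+:9](/C)[CH2-:6].CO[C:2]#[C:8]C`

The ring of atoms where the bonds change has five members, C7, N9 and C6 from one molecule and C2 and C8 from the other: `C=C/[CH:7]=[N+:9](/C)[CH2-:6].CO[C:2]#[C:8]C>>C=C[C@@H:7]1[N:9](C)[CH2:6][C:8](C)=[C:2]1OC`. The molecule with the nitrogen is an open three-atom chain. C7 carries one hydrogen and a vinyl group and is double-bonded to N9; N9 carries a methyl group and a formal plus charge; C6, a methylene end, carries a formal minus charge. The other molecule is an alkyne, with a methoxy group on C2, a methyl group on C8 and a triple bond between them. In the same step, C7-C2 forms, joining C7 to the methoxy-bearing carbon, and C6-C8 forms, joining the methylene end to the methyl-bearing carbon, while C7-N9 drops to a single bond and C2-C8 drops to a double bond. The product has a new five-membered ring containing one nitrogen, and both formal charges are gone. C7 is now a ring carbon with its hydrogen and vinyl group, C6 a ring methylene, N9 a neutral amine nitrogen, and C2 and C8 the two ends of the ring's double bond.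

A card (the numbers of one class's reactions, counted together) of this reaction's class rests on 33 reactions that we have computed ourselves; each is, as drawn, a 1,3-dipolar cycloaddition of an azomethine ylide to an alkyne; they all pair an azomethine ylide with ethyne or a disubstituted alkyne; for each the path counted is the one that takes the dipole in the form with the group on its substituted carbon end trans to its N-methyl group. The level is ωB97M-V/def2-TZVP//B3LYP-D3(BJ)/def2-SVP in the gas phase, the energies are electronic, and a barrier counts from the separated molecules. The card's median barrier is 1.2 kcal/mol, and eight of ten of its barriers lie between -4.0 kcal/mol and 3.3 kcal/mol; where a barrier bears a minus sign the saddle point lies below the separated molecules. For a member left out, the estimate by the others' median lies 2.0 kcal/mol from its calculated barrier on the mean; it comes within two kcal/mol for 58% of the members. For this reaction, left out of the count, the card says 1.1 kcal/mol. The calculation on this reaction itself puts the barrier at 2.9 kcal/mol. That lies inside the span of the card's middle eight tenths. The estimate is 1.8 kcal/mol too low; this miss is about as large as the card's mean error, 2.0 kcal/mol. The two forming bonds go by length on the card: the shorter of each reaction with the shorter ones, the longer with the longer; at the saddle point, the shorter forming bond (C7-C2 here): between 2.28 Å and 2.46 Å in eight of ten of the card's reactions, 2.37 Å by the card's estimate, 2.41 Å in the calculation; the longer forming bond (C6-C8 here): between 2.49 Å and 2.73 Å in eight of ten of the card's reactions, 2.56 Å by the card's estimate, 2.51 Å in the calculation.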